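The bonds to be broken in `CC[n:9]1[n:2][c:1](-c2ccncc2)[o:6][c:7]1=O>>CC[N-:9][N+:2]#[C:1]c1ccncc1.O=[C:7]=[O:6]` are C1-O6 and N9-C7, and no bond forms between atoms that were apart on the reactant side. The step drawn here, read from left to right, is a loss of carbon dioxide from a 1,3,4-oxadiazol-2(3H)-one to a nitrile imine. The reactant, `CC[n:9]1[n:2][c:1](-c2ccncc2)[o:6][c:7]1=O`, is one molecule built on a five-membered ring of two adjacent nitrogen atoms, two carbon atoms and one oxygen atom, and it is drawn without formal charges. On this ring, N9 carries an ethyl group, C7 carries an exocyclic carbonyl oxygen, and C1 carries a pyridine ring, attached through the carbon opposite the pyridine nitrogen. Cutting C1-O6 and N9-C7 divides the five-membered ring into two fragments, and the product side holds two separate molecules. Of the five ring atoms, C7 and O6 end up in one product, while C1, N2 and N9 end up in the other. The first of these is carbon dioxide, `O=[C:7]=[O:6]`, in which C7-O6 rises to a double bond beside the one to the carbonyl oxygen. The second is the open-chain nitrile imine, `CC[N-:9][N+:2]#[C:1]c1ccncc1`. In this molecule C1-N2 is drawn as a triple bond, N2 bears a formal positive charge and N9 bears a formal negative charge. The two reaction energies told here are taken between the separate, relaxed molecules of the two sides, as the product side's energy less the reactant side's; a single level serves throughout, B3LYP-D3(BJ)/def2-SVP in the gas phase, for geometries and harmonic frequencies too; the class is one in which one molecule becomes two; free energies are for ideal gases at 298.15 K, each species at 1 atm. This step's reaction energy: 49.5 kcal/mol in electronic energy, 32.7 kcal/mol in free energy; the correction is -16.8 kcal/mol. By itself the entropy term is -14.1 kcal/mol: each of the two products has translation and rotation of its own, where the one reactant had a single share; beside the entropy term stands -2.7 kcal/mol of zero-point energy and thermal enthalpy. Over 8,144 computed steps of every class in which one molecule becomes two (up to 24 non-hydrogen atoms), -15.1 kcal/mol is the median correction, and from -17.1 kcal/mol to -13.3 kcal/mol lie four in five; without a class to go by, the estimate is the electronic reaction energy less 15.1 kcal/mol, give or take 2.0 kcal/mol. That margin comes from the steps counted, most of which lose a small molecule, and does not hold for every class: many steps that split a molecule take off about 18 kcal/mol. For the 111 steps counted in this class alone the correction has a median of -16.4 kcal/mol and spans -16.9 kcal/mol to -15.7 kcal/mol in four cases of five; the step told here stands inside that range. For a further step of the class: take 16.4 kcal/mol off its electronic reaction energy to obtain the one in free energy; margin 0.7 kcal/mol, that range's farthest reach from its median; a margin here is on the correction alone, not on the reaction energy's own accuracy. For this step the coarser estimate is 34.4 kcal/mol, the computed value 32.7 kcal/mol: 1.7 kcal/mol away, inside the coarser rule's margin of 2.0 kcal/mol. By the class's rule the estimate is 49.5 kcal/mol less 16.4 kcal/mol, or 33.1 kcal/mol: a gap of 0.4 kcal/mol to the computed 32.7 kcal/mol, inside that rule's margin of 0.7 kcal/mol; on this step the class's rule is the closer of the two.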